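Drawn as `COc1ccc([C:2]2=[CH:10][C@@H:3]3[C:8](=O)[O:4][C@H:5]2[CH:6]=[CH:9]3)cc1>>O=[C:8]=[O:4].COc1ccc(-[c:2]2[cH:5][cH:6][cH:9][cH:3][cH:10]2)cc1`, the reactant carries a para-methoxyphenyl group on C2, and C2 is bonded directly to the reacting carbon C5. As drawn, from left to right, this step is a retro-Diels-Alder loss of carbon dioxide from the bicyclic adduct of a 2-pyrone and an alkyne.

The reactant is a bicyclic lactone with C3 and C5 as its bridgeheads, each bearing one hydrogen. Three bridges join these two atoms. The ester bridge runs from C3 through the carbonyl carbon C8 and O4 to C5. A second bridge consists of C10 and C2, joined by a double bond, with one hydrogen on C10. The third consists of C9 and C6, also joined by a double bond, each bearing one hydrogen. C2, C5, C6, C9, C3 and C10 make up a six-membered carbon ring. The drawing assigns a configuration at C3 and C5.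

Two molecules stand on the product side. Carbon dioxide contains C8, O4 and the carbonyl oxygen of the lactone. The other product is para-methoxybiphenyl, in which the six-membered carbon ring has become a benzene ring with the para-methoxyphenyl group on C2. C3-C8 and C5-O4 break. O4-C8 rises to a double bond. C3-C9, C3-C10, C6-C5 and C5-C2, single in the reactant, gain double-bond character. C9-C6 and C10-C2, double in the reactant, become bonds of the benzene ring. C3 and C5 are each bonded to four atoms in the reactant and to three in the biaryl, which has no stereocentre.

All energies are electronic energies in the gas phase; reaction energies are differences between the separate, relaxed molecules of the two sides; the geometries come from B3LYP-D3(BJ)/def2-SVP and stay the same at both levels. From M06-2X/def2-TZVP to ωB97M-V/def2-TZVP this step's reaction energy goes from -45.6 kcal/mol to -43.4 kcal/mol, a shift of +2.2 kcal/mol. Within the class, over 367 counted steps, the median shift is +2.7 kcal/mol, with eight of ten between +2.4 kcal/mol and +3.2 kcal/mol; this step, one of those counted, lies under that span. For a further step in this class, the class's rule gives its reaction energy at ωB97M-V/def2-TZVP as the one at M06-2X/def2-TZVP plus 2.7 kcal/mol, allowing 0.5 kcal/mol, as far as that span reaches from the median; it is the shift's spread that the margin measures: how near either level comes to the true value is another matter. Applied to this step, the rule turns -45.6 kcal/mol into -42.9 kcal/mol (plus 2.7 kcal/mol), against -43.4 kcal/mol at ωB97M-V/def2-TZVP, 0.5 kcal/mol away, inside the margin; since the margin is the span's longer side, a step beyond the end nearer the median can still lie inside it.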